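Notes to self on one cycloaddition, forecast against calculation. What the forecaster could see: the two drawn reactants, the drawn product, the list of bonds that change, and the level and medium asked for. What it could see nothing of: any energy, any length, any bond order from the calculation.

The structures, so I can find my way back. Partner A is `[N-:3]=[N+:8]=[CH:7]c1ccccc1`, which bears N3, C7 and N8, and partner B is `C[C:5]1=[CH:1]C1`, which bears C1 and C5. The whole step is `c1ccc([CH:7]=[N+:8]=[N-:3])cc1.C[C:5]1=[CH:1]C1>>C[C@:5]12C[C@H:1]1[N:3]=[N:8][C@@H:7]2c1ccccc1`. In partner A the atom C7 carries the phenyl ring and a hydrogen, N8 is the middle nitrogen with the formal positive charge, and N3 is the end nitrogen with the formal negative charge. In partner B the atom C5 carries the methyl group and C1 carries a hydrogen, and both sit in a three-membered ring. C7-C5 forms and N3-C1 forms, which gives the bicyclic product `C[C@:5]12C[C@H:1]1[N:3]=[N:8][C@@H:7]2c1ccccc1`. The reacting atoms C7, N8, N3, C1 and C5 form a ring of five atoms at the transition state.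

Now the forecast, retold briefly. The forecaster reasoned that the small ring of the alkene partner would gain relief as its double bond turned single, and that this should bring the barrier down relative to an ordinary alkene. It thought that the aryl group would keep the diazo partner reactive as well. The barrier was therefore expected to lie in the range of activated cycloadditions. On the lengths, the forecaster argued that the carbon end of the diazo unit would be the nucleophilic end and would form its bond more readily than the nitrogen end. The carbon-carbon contact was expected to be the tighter of the two at the saddle point, and the nitrogen-carbon contact was expected to be the more open one. On position, the forecaster reasoned that an easy climb and a large release of energy should put the saddle point early, with both new bonds expected to be still long.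

On to the computed geometry, starting at the carbon end. The optimised saddle point has a C7-C5 distance of 2.34 Å at the transition state, against a C7-C5 distance of 1.54 Å at the product end of the path. The blind forecast of 2.20 Å for C7-C5 at the transition state was 0.14 Å too short, which counts as a hit. At the nitrogen end the same structure shows an N3-C1 distance of 2.30 Å, and the path finishes with an N3-C1 distance of 1.45 Å at the product end of the path. For that contact, the blind forecast of 2.45 Å for N3-C1 at the transition state was 0.15 Å too long, which counts as a hit.

Next question: how far have the bonds come in terms of bond order? A convention for my own later reading: charges are IAO charges and bond orders are Wiberg bond orders in the IAO basis, at B3LYP-D3(BJ)/def2-SVP. The bond order of C7-C5 at the transition state, 0.26, and that of N3-C1, 0.26, are about the same. On average the two forming bonds stand at 26% of their change in bond order at the transition state. The double bond of partner B is found with a C5-C1 bond order of 1.58. Where the saddle point sits on the path: the blind forecast that the transition state would be early holds: the saddle point is early.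

Energies come after the geometry. The convention: the level is ωB97X-D/def2-TZVP//B3LYP-D3(BJ)/def2-SVP in the gas phase and the energies are given in electronic energy, unless something else is named; a barrier is counted from the separated molecules. At the level of the geometry, the 14.6 kcal/mol of electronic energy to distort partner A, the 7.8 kcal/mol of electronic energy to distort partner B and the electronic interaction energy of -14.7 kcal/mol between them add up to the barrier of 7.7 kcal/mol in electronic energy above the separated molecules at B3LYP-D3(BJ)/def2-SVP in the gas phase. For the whole step the calculation gives a reaction energy of -56.6 kcal/mol in electronic energy between the separate, relaxed molecules of the two sides at ωB97X-D/def2-TZVP//B3LYP-D3(BJ)/def2-SVP in the gas phase. The climb itself comes out as a barrier of 13.4 kcal/mol in electronic energy above the separated molecules at ωB97X-D/def2-TZVP//B3LYP-D3(BJ)/def2-SVP in the gas phase. The blind forecast of 10.0 kcal/mol for the barrier in electronic energy above the separated molecules at ωB97X-D/def2-TZVP//B3LYP-D3(BJ)/def2-SVP in the gas phase was 3.4 kcal/mol too low.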